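In `CO[c:2]1[cH:9][cH:4]c(=O)o[cH:7]1` the methoxy group sits on C2, C7 is joined to the ring oxygen, and C4 is joined to the carbonyl carbon of the ring. In `C[C:6]#[C:3]C=O` C6 carries a methyl group and C3 carries the aldehyde group. The whole step is drawn as `CO[c:2]1[cH:9][cH:4]c(=O)o[cH:7]1.C[C:6]#[C:3]C=O>>CO[C:2]1=[CH:9][C@@H:4]2C(=O)O[C@H:7]1[C:3](C=O)=[C:6]2C`. Two bonds form, C4-C6 and C7-C3. As drawn, from left to right, this step is a Diels-Alder reaction of a 2-pyrone with an alkyne. Throughout, the bond orders are of Wiberg's kind, in the IAO basis and the charges are IAO charges.

From the structures the forecaster expected the ring oxygen and the methoxy group to push electron density toward C7, but was probably mistaken about the ring oxygen, whose π donation enriches C2 and C4 instead. The forecaster reasoned that C7 should be the terminus with the largest coefficient in the diene. The C7-C3 bond should therefore be further advanced than C4-C6 along the path, and the methyl group on C6 should add a small reason for C4-C6 to lag. The forecaster judged that this gap would be moderate, and it concluded that the path should run in one stage through a single transition state. The pyrone ring would give up stabilisation in the step and the alkyne would be a less willing partner than an alkene, while the aldehyde group should offset part of that cost. The forecaster guessed one figure for the barrier from these costs. The transition state was expected to be central, since two bonds would have to form while the ring was disrupted in an exothermic step.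

For the energies that come next, unless something else is named, an energy here is an electronic energy at B3LYP-D3(BJ)/def2-SVP in the gas phase, and a barrier is counted from the complex of the two partners. The atoms to watch are C7 and C3, with C4 and C6 beside them. At 24% of the stretch of the path in which the bonds change the electronic energy at B3LYP-D3(BJ)/def2-SVP in the gas phase is 19.9 kcal/mol above the complex of the two partners, with C4-C6 at 2.62 Å (bond order 0.12), C7-C3 at 2.22 Å (0.23).

Where does the transition state lie? The transition state lies at 37% of the stretch of the path in which the bonds change. The blind forecast that the transition state would be central does not hold: judged by how far the bond changes have come at the transition state, 33% on average (under 40% early, over 60% late), the transition state is early; the per cent of the stretch says where it lies on the way, which is another measure.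

How high is the barrier? The calculation gives a barrier of 25.0 kcal/mol in electronic energy above the complex of the two partners at ωB97M-V/def2-TZVP//B3LYP-D3(BJ)/def2-SVP in the gas phase. The path itself has a barrier of 22.1 kcal/mol in electronic energy above the complex of the two partners at B3LYP-D3(BJ)/def2-SVP in the gas phase. The blind forecast of 19.0 kcal/mol for the barrier in electronic energy above the complex of the two partners at B3LYP-D3(BJ)/def2-SVP in the gas phase was 3.1 kcal/mol too low.

Do the two new bonds change together or one after the other? The blind forecast that C7-C3 would change before C4-C6 along the path holds: along the path C4-C6 lags behind C7-C3. Bond by bond, C7-C3 is half changed at 40% of the stretch of the path in which the bonds change, and C4-C6 is half changed at 61% of that stretch. On the form of the path, the blind forecast that the path would run in one stage holds: along the path the bonds change in one stage.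

C4-C6 and C7-C3 are the bonds to read once more. At 97% of the stretch of the path in which the bonds change the electronic energy at B3LYP-D3(BJ)/def2-SVP in the gas phase is 17.6 kcal/mol below the complex of the two partners, with C4-C6 at 1.69 Å (bond order 0.89), C7-C3 at 1.54 Å (0.95). At 97% of that stretch the path is not yet at its end: the energy there lies 15.0 kcal/mol above the minimum at the product end of the path. The step as a whole shows a reaction energy of -32.6 kcal/mol in electronic energy between the minima at the two ends of the path at B3LYP-D3(BJ)/def2-SVP in the gas phase.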